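`[Au+:1]<-1(<-[C:3](c2c(O)c(C(O)=O)ccc2[NH:2]Cn2c3c([nH]c2=S)cccc3)#[C:4]1C)<-[P:5](C1CCCCC1)(C1CCCCC1)C1CCCCC1`

The organic partner is an aryl alkyne, held side-on by Au1 through C3 and C4: `[Au+:1]<-1(<-[C:3](c2c(O)c(C(O)=O)ccc2[NH:2]Cn2c3c([nH]c2=S)cccc3)#[C:4]1C)<-[P:5](C1CCCCC1)(C1CCCCC1)C1CCCCC1>>[Au:1](<-[P:5](C1CCCCC1)(C1CCCCC1)C1CCCCC1)[C:3]1c2c(ccc(c2O)C(=O)O)[N@H+:2](Cn2c(=S)[nH]c3c2cccc3)[C:4]=1C`. The step is the attack of an ortho heteroatom on an aryl alkyne bound to gold. The aryl ring carries C3 on one carbon, with a hydroxy group on one neighbouring carbon and N2 on the other, and a carboxylic acid sits next to the hydroxy carbon. C4 bears a methyl group. N2 carries a hydrogen and a methylene link to a ring nitrogen of a benzimidazole thione. A neural network potential named OrbMol v2 yielded both geometries and energies. In the starting complex Au1 carries tricyclohexylphosphine. By the drawing, C4-N2 forms while Au1-C4 breaks. The new ring holds five atoms: C3, C4, N2 and two aryl carbons. In the drawn end, Au1 sits on C3 alone, and N2 is a protonated ring nitrogen. The system carries a single positive charge overall, with no counterion.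

How far have C4 and N2 come together at the top? Does Au1 leave C4 in step with that approach? What happens to the hold on C3 and to the alkyne? Does the phosphine stay on gold, in line with C3?

C4-N2 is 2.23 Å at the top and 1.51 Å at the finish. Au1-C4 is 2.30 Å at the outset, 2.77 Å at the top and 3.06 Å at the finish. Au1-C3 passes from 2.30 Å at the outset to 2.11 Å at the top and to 2.06 Å at the finish. The angle Au1-C3-C4 passes from 75° at the outset to 107° at the top and to 127° at the finish. C3-C4 comes to 1.26 Å at the top, against 1.22 Å at the outset and 1.34 Å at the finish. At the top the angle P5-Au1-C3 is 177°, at the finish 179°. Au1-P5 is 2.30 Å at the outset, 2.30 Å at the top and 2.31 Å at the finish.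

The energies come next. OrbMol v2 imitates ωB97M-V/def2-TZVPD; a small network trained at this level on similar steps corrected the electronic energies. The electronic energies hold no zero-point energy. Gas-phase electronic energy is meant, measured from the first minimum. The step has a 15.5 kcal/mol barrier. The barrier comes from one starting conformer. The step ends 6.8 kcal/mol below its start. The finish faces 22.3 kcal/mol for the reverse step. Only this step of the cycle was calculated.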